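Which bonds have to be made and broken across `C[C:2]1(C)[CH:8]=[CH:7][C:3](c2ccc(Br)cc2)=[CH:1][S:4]1>>C[C:2](C)=[CH:8]/[CH:7]=[C:3](/c1ccc(Br)cc1)[CH:1]=[S:4]`: S4-C2, S4-C1, C2-C8, C7-C3, C8-C7 and C3-C1?

As drawn, from left to right, this step is a six-electron ring opening of a 2H-thiopyran, in which the bond from sulfur to the saturated ring carbon breaks, to an open-chain thiocarbonyl compound with a cis middle double bond.

What stands on the left? A six-membered ring of five carbons and one sulfur, joined in the order S4, C2, C8, C7, C3, C1 and back to S4. C2 carries two methyl groups besides its ring neighbours S4 and C8, and it carries no hydrogen. C3 carries a phenyl ring with bromine para to the point of attachment. C1, C7 and C8 carry one hydrogen each. S4 carries nothing beyond its two ring bonds.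

What stands on the right? An open chain with the same atoms in the same sequence, starting at C2 and ending at S4. The two ends are no longer joined. C2 now has three neighbours, its two methyl groups and C8, and it forms the dimethyl end of the chain. S4 has one neighbour, C1, and forms the thiocarbonyl end, with the one hydrogen of C1 beside it. The bromophenyl group stands on C3, in the interior of the chain.

What happens to each bond as drawn? S4-C2 breaks. No pair of atoms that is unbonded on the left is bonded on the right. S4-C1 rises to a double bond, as do C2-C8 and C7-C3. C8-C7 drops to a single bond, and C3-C1 drops to a single bond.

Electronic energies in the gas phase are used throughout; a reaction energy is the difference between the reactant and the product, each at its lowest located minimum; the geometries come from B3LYP-D3(BJ)/def2-SVP and stay the same at both levels.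

At B3LYP-D3(BJ)/def2-SVP this step's reaction energy is 13.3 kcal/mol; at ωB97M-V/def2-TZVP it is 19.5 kcal/mol: the reaction energy shifts by +6.2 kcal/mol.

For this class (290 counted steps), the median shift is +5.6 kcal/mol and eight of ten fall between +3.8 kcal/mol and +7.0 kcal/mol; this step is among those counted and lies inside that span.

On a further step of the class, the estimate of the reaction energy at ωB97M-V/def2-TZVP is the value at B3LYP-D3(BJ)/def2-SVP plus 5.6 kcal/mol, usually to within 1.8 kcal/mol, as far as that span reaches from the median; the margin tells how well the one level can stand in for the other in this class, not how accurate either is.

On this step: 13.3 kcal/mol plus 5.6 kcal/mol gives 18.9 kcal/mol; the value computed at ωB97M-V/def2-TZVP is 19.5 kcal/mol, a gap of 0.6 kcal/mol, inside the margin.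

How often such an estimate holds was counted on some computed cases of the class; for further cases it may hold less often.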